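Take a look at two molecules, class: the diene `[CH2:5]=[CH:8]/[CH:3]=[CH:6]/Cl` and the alkene `[CH2:2]=[CH:4]C(=O)C(F)(F)F`. All four paths today start from this same pair, and all four end in a six-membered ring carrying a chlorine and a trifluoroacetyl group. What differs between them? Two things.

Start by labelling the reacting carbons. In the diene, C5 is the methylene end and C6 is the other end, the one holding chlorine. In the alkene, C2 is the methylene end and C4 holds the carbonyl group. Now, which end pairs with which? On the ortho paths, C5-C2 and C6-C4 form, and the chlorine and the carbonyl group land on neighbouring ring carbons: `Cl/[CH:6]=[CH:3]/[CH:8]=[CH2:5].O=C(C(F)(F)F)[CH:4]=[CH2:2]>>O=C(C(F)(F)F)[C@H:4]1[C@@H:6](Cl)[CH:3]=[CH:8][CH2:5][CH2:2]1`. On the meta paths, C5-C4 and C6-C2 form, and one ring carbon stands between the carbons holding them: `Cl/[CH:6]=[CH:3]/[CH:8]=[CH2:5].O=C(C(F)(F)F)[CH:4]=[CH2:2]>>O=C(C(F)(F)F)[C@@H:4]1[CH2:5][CH:8]=[CH:3][C@H:6](Cl)[CH2:2]1`. On all four, C8-C3 rises to a double bond, and C5-C8, C3-C6 and C2-C4 each drop to a single bond.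

The second difference is a name. Each pairing comes as endo and as exo. The endo ortho path ends in `O=C([C@@H]1CCC=C[C@@H]1Cl)C(F)(F)F`, the exo ortho path in `O=C([C@H]1CCC=C[C@@H]1Cl)C(F)(F)F`: you see the same connectivity and a different relative configuration. At every transition state the reacting atoms form a ring of six atoms, with the diene s-cis.

So what is open? How far has each new bond come? How high is each barrier? One note on conventions: charges are IAO charges and bond orders are Wiberg bond orders in the IAO basis, at B3LYP-D3(BJ)/def2-SVP.

Begin with the endo ortho path. How long are the two forming bonds at its saddle point? The optimised structure has C5-C2 at 2.01 Å and C6-C4 at 2.81 Å at the transition state of the endo ortho path. And how high is that point? A word on the energies: unless something else is named, an energy here is an electronic energy at ωB97M-V/def2-TZVP on geometries from B3LYP-D3(BJ)/def2-SVP in the gas phase, and a barrier is counted from the separated molecules. With that settled, this path has a barrier on the endo ortho path of 12.7 kcal/mol in electronic energy above the separated molecules at ωB97M-V/def2-TZVP//B3LYP-D3(BJ)/def2-SVP in the gas phase.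

The exo ortho path keeps the same pairing. Here the calculation finds C5-C2 at 2.01 Å and C6-C4 at 2.72 Å at the transition state of the exo ortho path. Its energy comes to a barrier on the exo ortho path of 14.8 kcal/mol in electronic energy above the separated molecules at ωB97M-V/def2-TZVP//B3LYP-D3(BJ)/def2-SVP in the gas phase.

Now swap the ends. For the endo meta pairing, the optimised geometry shows C5-C4 at 2.51 Å and C6-C2 at 2.06 Å at the transition state of the endo meta path. This path has a barrier on the endo meta path of 13.8 kcal/mol in electronic energy above the separated molecules at ωB97M-V/def2-TZVP//B3LYP-D3(BJ)/def2-SVP in the gas phase. Its exo partner brings C5-C4 at 2.52 Å and C6-C2 at 2.06 Å at the transition state of the exo meta path. Next to it stands a barrier on the exo meta path of 15.4 kcal/mol in electronic energy above the separated molecules at ωB97M-V/def2-TZVP//B3LYP-D3(BJ)/def2-SVP in the gas phase.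

Set the four side by side. Within the ortho pair, the barrier in electronic energy above the separated molecules at ωB97M-V/def2-TZVP//B3LYP-D3(BJ)/def2-SVP in the gas phase on the endo ortho path, 12.7 kcal/mol, is lower than that on the exo ortho path, 14.8 kcal/mol. Within the meta pair, the barrier in electronic energy above the separated molecules at ωB97M-V/def2-TZVP//B3LYP-D3(BJ)/def2-SVP in the gas phase on the exo meta path, 15.4 kcal/mol, is higher than that on the endo meta path, 13.8 kcal/mol. Across the two exo paths, the barrier in electronic energy above the separated molecules at ωB97M-V/def2-TZVP//B3LYP-D3(BJ)/def2-SVP in the gas phase on the exo meta path, 15.4 kcal/mol, and that on the exo ortho path, 14.8 kcal/mol, are about the same. The lowest barrier in electronic energy above the separated molecules at ωB97M-V/def2-TZVP//B3LYP-D3(BJ)/def2-SVP in the gas phase in the series is 12.7 kcal/mol, on the endo ortho path. The four paths span a range of 2.7 kcal/mol between the lowest and the highest value of the barrier in electronic energy above the separated molecules at ωB97M-V/def2-TZVP//B3LYP-D3(BJ)/def2-SVP in the gas phase in the series. And the two endo paths? The endo ortho path is favoured over the endo meta path, of the paths computed: going from the endo meta path to the endo ortho path lowers the barrier in electronic energy above the separated molecules at ωB97M-V/def2-TZVP//B3LYP-D3(BJ)/def2-SVP in the gas phase by 1.1 kcal/mol, from 13.8 kcal/mol to 12.7 kcal/mol.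

What sets the transition states apart? Look at the two forming bonds in each. Which has come further on the ortho paths? At the transition state of the endo ortho path, C5-C2 is further along than C6-C4, and C5-C2 is further along than C6-C4 at the transition state of the exo ortho path. Read those labels back onto the structures: C5 and C2 are the two methylene ends. And on the meta paths? C6-C2 is further along than C5-C4 at the transition state of the endo meta path, and at the transition state of the exo meta path, C5-C4 is less advanced than C6-C2. Here C6 carries the chlorine and C2 is the methylene end of the alkene. Finally, where do the saddle points sit along the way from the two molecules to the ring? The transition state is early in all four paths.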